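`O=[c:4]1[o:9][n:5][c:1](-[c:8]2ccccc2C(F)(F)F)[o:7]1`

On the ring carbon C1 of `O=[c:4]1[o:9][n:5][c:1](-[c:8]2ccccc2C(F)(F)F)[o:7]1` sits a benzene ring, attached through its carbon C8. The ring carbon right beside C8 carries a trifluoromethyl group, and the other neighbour of C8 carries a hydrogen. N5 bears no substituent at all: its only neighbours are C1 and O9. C4, on the far side, carries a carbonyl oxygen outside the ring and is bound to the two ring oxygens, O7 and O9. The five-membered ring runs C4, O9, N5, C1, O7 and back to C4.

The reaction as drawn is `O=[c:4]1[o:9][n:5][c:1](-[c:8]2ccccc2C(F)(F)F)[o:7]1>>O=[C:4]=[O:9].FC(F)(F)c1cccc[c:8]1[N:5]=[C:1]=[O:7]`. The step drawn here, read from left to right, is a loss of carbon dioxide from a dioxazolone to an isocyanate (the Lossen type).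

Lay the two sides next to each other and go through the atoms. On the right stand two molecules, and the five-membered ring is gone. Carbon dioxide is made from C4, its carbonyl oxygen and O9. The isocyanate holds the other ring atoms, N5, C1 and O7, as a chain, and the benzene ring now hangs on N5.

Three bonds break. N5-O9 breaks, which opens the ring between nitrogen and oxygen. C4-O7 breaks, which opens it on the other side and lets the carbon dioxide unit go. C8-C1 breaks, which takes the benzene ring off C1. One bond forms: C8-N5 is the new bond, and it puts that same benzene ring on the nitrogen. The carbon C8 that leaves C1 is the very atom that ends up on N5, so this is the atom a chemist keeps an eye on when reading the drawing.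

Two bonds stay in place and change in kind. C1-O7 rises to a double bond, giving the carbonyl end of the isocyanate. O9-C4 rises to a double bond, giving the second carbon-oxygen double bond of carbon dioxide. C1 and N5 stay joined by the double bond drawn between them on both sides. The trifluoromethyl group stays on its carbon, so in the product it stands beside the carbon that holds the nitrogen.

How far have these bonds come at the saddle point?

Energies are electronic, at B3LYP-D3(BJ)/def2-SVP in the gas phase, counted from the minimum at the reactant end of the path; how far a bond has come means the share made of its change in Wiberg bond order between the path's two ends. The step has a barrier of 38.7 kcal/mol and a reaction energy of -51.5 kcal/mol. The saddle point has C8-N5 at 2.15 Å (bond order 0.16), C8-C1 at 1.54 Å (bond order 0.84), N5-O9 at 1.91 Å (bond order 0.37) and C4-O7 at 2.14 Å (bond order 0.19). There the four forming and breaking bonds have come 45% of their way on the mean; in its class, 65 steps computed alike, the median is 45% and eight of ten lie between 44% and 46%: this step lies at that median. Cut in two at their median reaction energy, -46.0 kcal/mol, these steps stand so: the more downhill half has its saddle points at a median of 45%, the other half at 46%: within a point of each other: in this class the two halves do not part; this step is of the more downhill half. Taken class by class, 87 classes computed alike: the classes' saddle points lie at a median of 27% in the third with the most downhill median reaction energies (-107.9 kcal/mol to -31.5 kcal/mol), 39% in the middle third, 51% in the third at the uphill end (-9.5 kcal/mol to +39.7 kcal/mol); this step's class, at -46.0 kcal/mol, belongs to the first third; for related steps textbooks know this direction, the more downhill the earlier the saddle point, as the Hammond postulate. A next step of this step's class has one point to allow for around the class's median: eight of ten or more of its steps keep within that.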